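Here is the step on our board: `C(OC)(Nc1cc2c(c(c1)N)nc(c[n:5]2)-c1ccccc1)=O.[CH2:2]([Br:1])C=C>>c1c2c(c(cc1NC(OC)=O)N)nc(-c1ccccc1)c[n+:5]2[CH2:2]C=C.[Br-:1]`. Around N5 we see two ring neighbours, a carbon bearing a hydrogen and a ring-fusion carbon. The phenyl group sits on the carbon next to that hydrogen-bearing carbon, and the fused benzene ring carries a free amino group and a carbamate group. In the allyl bromide, C2 is a methylene carbon that bears Br1 and a vinyl group. In kind, the step is an SN2 attack on an alkyl halide by a pyridine-type ring nitrogen. One bond forms, N5-C2, and one breaks, C2-Br1. On the right, N5 carries a positive formal charge and Br1 is a bromide anion.

What could we say from these structures alone? The forecaster reasoned that two neutral molecules would have to separate charge, with only the attraction inside the forming ion pair to stabilise it. It thought N5 a weak nucleophile because the second ring nitrogen and the fused ring would draw electron density away. The forecaster expected the free amino group to help somewhat. It also reasoned that the large polarisable ring frame would stabilise positive charge and lower the cost of separation. The vinyl group was thought to lower the barrier by conjugation at the saddle point. From these factors the forecaster guessed a figure for the barrier. The forecaster expected C2-Br1 to be strongly stretched at the transition state, and that N5-C2 would be clearly longer there than in the product.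

Now we set the pictures side by side. The reactant side has a C2-Br1 distance of 1.96 Å at the path's reactant end, and the product side has N5-C2 at 1.49 Å at the end of the path. Between these two pictures stands the saddle point, which shows lengths of 1.95 Å for N5-C2 and 2.58 Å for C2-Br1 in the transition state. The guess of 2.02 Å for N5-C2 turned out 0.07 Å too long. The guess of 2.45 Å for C2-Br1 ended up 0.13 Å too short.

How do the two bonds compare at the saddle point when we count electrons instead of ångströms? Here the charges and the Wiberg bond orders come from GFN2-xTB. The calculation gives an N5-C2 bond order of 0.39 at the saddle and a C2-Br1 bond order of 0.40.

How high is the climb? Gas-phase electronic energy is meant, counted from the complex of both partners, except where stated. The neural network potential OrbMol v2 supplied energies and geometries. The calculation arrives at a barrier that comes to 32.3 kcal/mol. The blind guess of 22.0 kcal/mol for the barrier came out 10.3 kcal/mol too low. The path began from one starting conformer. The potential approximates ωB97M-V with def2-TZVPD.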